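Student: When `CNO` meets `[H]/N=C\C(=C)C` in `C[NH:9]O.[H]/N=[CH:5]\[C:2](=C)C>>[H]/N=[CH:5]\[N:9](C)O.C=[CH:2]C`, which bonds change, and what does the saddle point look like?

Tutor: Begin with the ring of reacting atoms. H9, C2, C5 and N9 form a ring of four atoms at the transition state, and every bond that changes lies on its edge. In the reactants, N9 carries H9 beside a methyl group and a hydroxyl group. C5 is the imine carbon, and it is bonded to C2, the alkene carbon that bears a methyl group and a terminal methylene. In the products, `[H]/N=[CH:5]\[N:9](C)O` and `C=[CH:2]C`, the partners around the ring are exchanged. N9-C5 forms and H9-C2 forms. N9-H9 breaks and C2-C5 breaks. The nitrogen takes the place of the propenyl group on the imine carbon, and the hydrogen goes to the carbon that is released.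

That leaves open questions. How long is each of the four edges at the saddle point? Do the two bonds at C5 share the change evenly with the two bonds at H9? How high is the barrier for a ring this small?

The energies are electronic energies at B3LYP-D3/TZVP in the gas phase, each side as the set optimised it, each molecule on its own: the energies and the saddle point come from the RGD1 data set, which assigned the saddle point to this reaction with a trained classifier and reports no path followed from it at a DFT level. Ours are the bond orders (Wiberg, IAO basis) and the IAO charges, at B3LYP-D3(BJ)/def2-SVP on the set's geometries.

Take the geometry as the opening answer. The optimised saddle point has 1.72 Å for H9-C2 and 1.54 Å for N9-C5 and 1.11 Å for N9-H9 and 2.25 Å for C2-C5 at the transition state. Lengths of different kinds of bond are awkward to set side by side, and the bond orders help here. For the two forming bonds, the bond order of H9-C2 at the transition state, 0.19, is smaller than that of N9-C5, 0.83. For the two breaking bonds, the bond order of C2-C5 at the transition state, 0.29, is smaller than that of N9-H9, 0.65.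

How far has each bond come as a share of its own change? At the imine carbon, N9-C5 has made 72% of its change in bond order at the transition state, and C2-C5 has made 73% of its change in bond order. Set against each other, at the transition state, C2-C5 and N9-C5 are about equally far along. At the hydrogen, N9-H9 has made 29% of its change in bond order at the transition state, and H9-C2 has made 20% of its change in bond order. Comparing across the ring, N9-C5 is further along than H9-C2 at the transition state, and at the transition state, N9-H9 is less advanced than C2-C5.

Does the saddle point look like the reactants or like the products? Over the whole ring, the four forming and breaking bonds have made 49% of their change in bond order on average at the transition state, and this is a central transition state.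

Now the energies. The calculation finds a 72.4 kcal/mol barrier above the separate reactants. The two sides compare through a reaction energy that comes to -1.5 kcal/mol. For the way back, the same saddle point means a 73.9 kcal/mol reverse barrier above the separate products.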